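In `C[CH:7]([CH3:1])[C:3](N)(O)[O:5]N>>C[CH:7]([O:5]N)[C:3](N)(O)[CH3:1]`, C3-C1 and C7-O5 have to be made and C7-C1 and C3-O5 have to be broken: what kind of step is this, and what barrier does it carry? In this step, as in every member of its class, a carbon-carbon bond forms, a carbon-oxygen bond forms, a carbon-carbon bond breaks and a carbon-oxygen bond breaks; the members are steps that start from one molecule, all from two public data sets and recomputed here. The sorting looks at the changing bonds and at which of them share an atom, at nothing beyond in the molecule; the members hold up to 10 non-hydrogen atoms. The reactant is an open chain with no formal charge, and its reacting carbons C7 and C3 are neighbours. C7 bears one hydrogen, an unlabelled methyl group and the methyl carbon C1. C3 bears no hydrogen: its substituents are an amino group, a hydroxyl group and O5. O5 is the oxygen of an aminooxy group, and its other bond goes to a nitrogen with two hydrogens. Every bond that changes is a single bond as drawn. At the saddle point C1, C3, O5 and C7 form a ring of four atoms. In the product C3 bears the methyl carbon C1 alongside its amino and hydroxyl groups, and C7 bears the aminooxy oxygen O5 alongside its hydrogen and its unlabelled methyl group. Both barriers count from the minimum at the reactant end of the path, at B3LYP-D3(BJ)/def2-SVP in the gas phase, with geometries and harmonic frequencies of that level; in this class one molecule passes through the saddle point. A barrier with zero-point energy is the electronic barrier plus the change in the energy that vibrations retain at absolute zero. This step has an electronic barrier of 84.8 kcal/mol; with zero-point energy it stands at 81.2 kcal/mol: a correction of -3.6 kcal/mol. -4.3 kcal/mol is the median correction over 92 of the class's steps, and -5.2 kcal/mol to -3.1 kcal/mol holds four in five of them; the step told here lies inside that range. An estimate for a further step of the class: its electronic barrier with 4.3 kcal/mol taken off, give or take 1.2 kcal/mol; at least four counted steps in five bear that out. For this step the median correction gives 80.5 kcal/mol, the computed barrier 81.2 kcal/mol: a gap of 0.7 kcal/mol, inside the margin. This step's electronic barrier is better taken from ωB97M-V/def2-TZVP, which on the same geometries gives 92.8 kcal/mol.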